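I start from the step as drawn: `CC(=O)[C:3]([CH:8]=[CH2:4])=[CH2:5].c1coc(C[CH:1]=[O:2])c1>>CC(=O)[C:3]1=[CH:8][CH2:4][O:2][C@@H:1](Cc2ccco2)[CH2:5]1`. Two bonds have to be made: C5-C1 forms and C4-O2 forms. Nothing is broken outright in the drawing. What else changes? C1-O2 drops to a single bond. C5-C3 drops to a single bond. C8-C4 drops to a single bond. C3-C8 rises to a double bond. I read the new ring off the product: C3, C8, C4, O2, C1 and C5 make six members, and O2 is the one oxygen among them.

As drawn, from left to right, this step is a hetero-Diels-Alder reaction of a diene with a heterodienophile.

At the saddle point the reacting atoms form a ring of six atoms, and the shape is endo. The saddle point and the minima on both sides were optimised at B3LYP-D3(BJ)/def2-SVP in the gas phase. Every other level is a single point on those geometries. Three things stay open for me. How high is the barrier at each level? What reaction energy does each level give? How far does each barrier stand from the one at the geometry's own level?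

I fix the convention now: unless something else is named, barriers are counted from the separated molecules and given in electronic energy, in the gas phase, at B3LYP-D3(BJ)/def2-SVP.

I begin at the geometry's own level, where the calculation finds a 13.5 kcal/mol barrier above the separated molecules, in electronic energy at B3LYP-D3(BJ)/def2-SVP in the gas phase. Single-point energies on those structures then give a 24.6 kcal/mol barrier above the separated molecules, in electronic energy at B3LYP/6-31G(d)//B3LYP-D3(BJ)/def2-SVP in the gas phase. The next level gives a 14.7 kcal/mol barrier above the separated molecules, in electronic energy at PBE0-D3(BJ)/def2-TZVP//B3LYP-D3(BJ)/def2-SVP in the gas phase. The last level gives a 19.6 kcal/mol barrier above the separated molecules, in electronic energy at ωB97M-V/def2-TZVP//B3LYP-D3(BJ)/def2-SVP in the gas phase.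

Now the two sides of the step, in the same order. I write down a reaction energy that comes to -33.4 kcal/mol between the separate, relaxed molecules of the two sides, in electronic energy at B3LYP-D3(BJ)/def2-SVP in the gas phase. Beside it I put a reaction energy that comes to -22.8 kcal/mol between the separate, relaxed molecules of the two sides, in electronic energy at B3LYP/6-31G(d)//B3LYP-D3(BJ)/def2-SVP in the gas phase. Then comes a reaction energy that comes to -36.3 kcal/mol between the separate, relaxed molecules of the two sides, in electronic energy at PBE0-D3(BJ)/def2-TZVP//B3LYP-D3(BJ)/def2-SVP in the gas phase. I close this set with a reaction energy that comes to -33.3 kcal/mol between the separate, relaxed molecules of the two sides, in electronic energy at ωB97M-V/def2-TZVP//B3LYP-D3(BJ)/def2-SVP in the gas phase.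

How large is the difference in the barrier at each level? I keep my order and take them one at a time. With B3LYP-D3(BJ)/def2-SVP as the reference, B3LYP/6-31G(d)//B3LYP-D3(BJ)/def2-SVP gives a barrier, counted from the separated molecules, that is 11.1 kcal/mol higher, in electronic energy in the gas phase. For the next level, with B3LYP-D3(BJ)/def2-SVP as the reference, PBE0-D3(BJ)/def2-TZVP//B3LYP-D3(BJ)/def2-SVP gives a barrier, counted from the separated molecules, that is 1.2 kcal/mol higher, in electronic energy in the gas phase. And for the last one, with B3LYP-D3(BJ)/def2-SVP as the reference, ωB97M-V/def2-TZVP//B3LYP-D3(BJ)/def2-SVP gives a barrier, counted from the separated molecules, that is 6.1 kcal/mol higher, in electronic energy in the gas phase.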